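`CC(C)(C)/[CH:3]=[CH:1]/[CH2:2][SiH:5](C)C>>CC(C)(C)[C@H:3]([SiH:5](C)C)[CH:1]=[CH2:2]`

`C[SiH:5](C)[CH2:2]/[CH:1]=[CH:3]/c1ccc([N+](=O)[O-])cc1>>C[SiH:5](C)[C@@H:3](c1ccc([N+](=O)[O-])cc1)[CH:1]=[CH2:2]`

The two reactions shown share their class: either one, taken from left to right as drawn, is a 1,3-silyl shift of an allylsilane.

The single change between the two structures is the group on C3: a tert-butyl group in the tert-butyl member, a 4-nitrophenyl group in the 4-nitrophenyl member. On the left-hand side of each reaction stands an open-chain alkene in which C3 and C1 are doubly bonded and the methylene carbon C2, attached to C1, carries the dimethylsilyl group through Si5. On the right-hand side stands its isomer, in which Si5 is attached to C3, and C1 and C2 form a terminal vinyl group. The same bonds change in both members. Si5-C3 is a new bond on the right-hand side, and Si5-C2 is lost. C1-C3 drops to a single bond, and C2-C1 rises to a double bond. The varied group sits directly on C3, one of the atoms whose bonds change, on both sides of each reaction. On the left-hand side, C3 holds the group, one hydrogen and C1, at the end of the three-carbon chain opposite C2. On the right-hand side, C3 also holds Si5, so the group and the silicon share one carbon. In the tert-butyl member, the atom bound to C3 is the quaternary carbon of the group, which carries three methyl groups. In the 4-nitrophenyl member, that atom is a ring carbon, and the nitro group stands para to it on the benzene ring, on no atom whose bonds change and next to none.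

What is compared throughout is the reaction energy at B3LYP-D3(BJ)/def2-SVP in the gas phase; neither kind of energy has structures of its own: structures and harmonic frequencies are those of B3LYP-D3(BJ)/def2-SVP; one definition serves both members: right-hand side less left-hand side, taken between the reactant and the product, each at its lowest located minimum; which member has the lower, that is the more negative, reaction energy is said only for differences above 1.0 kcal/mol; the zero-point-corrected energy of a molecule is its electronic energy together with what its harmonic vibrations hold at absolute zero. The tert-butyl member has a reaction energy of 4.2 kcal/mol in electronic energy, the 4-nitrophenyl member one of 5.5 kcal/mol; the difference comes to 1.3 kcal/mol, and the lower value belongs to the tert-butyl member. The reaction energies in the zero-point-corrected energy are 4.5 kcal/mol (the tert-butyl member) and 5.3 kcal/mol (the 4-nitrophenyl member): too close to call, the difference being 0.8 kcal/mol. Subtracting the tert-butyl member's reaction energy from the 4-nitrophenyl member's gives the energy of a formal exchange: the 4-nitrophenyl member's reaction forwards, the tert-butyl member's backwards. The tert-butyl member's reaction energy shifts by +0.3 kcal/mol between electronic energy and the zero-point-corrected energy; the 4-nitrophenyl member's shifts by -0.2 kcal/mol; the difference between the two changes by 0.5 kcal/mol, from +1.3 kcal/mol to +0.8 kcal/mol. For this class the count runs over 241 pairs, which draw on 183 reactions: one reaction energy shifts by 0.2 kcal/mol and a pair's difference by 0.2 kcal/mol (median sizes); in eight pairs out of ten the difference changes by 0.3 kcal/mol at most; ranking is possible in electronic energy for 133 pairs: in the zero-point-corrected energy the ranking comes out the same in 120, opposite in none, too close to call in 13; that count includes this pair. On a further pair from this class, the difference in the zero-point-corrected energy can be put equal to the one in electronic energy, a rule that is off by 0.3 kcal/mol or less eight times out of ten; of the 133 ranked pairs the ranking survives in 120; single reaction energies are shifted no more than differences in this class: 0.2 kcal/mol against 0.2 kcal/mol in the median; the accuracy of the harmonic treatment is not what these counts test. In this pair the difference changes by 0.5 kcal/mol, outside the rule's 0.3 kcal/mol; in electronic energy the lower reaction energy belongs to the tert-butyl member; in the zero-point-corrected energy the call is too close.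

How often such an estimate holds was counted on some computed cases of the class; for further cases it may hold less often.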